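`CC(C)(C)[C:2]1=[CH:9][CH:5]=[CH:1][C@H:4]1[SiH3:7]>>CC(C)(C)[C:2]1([SiH3:7])[CH:9]=[CH:5][CH:1]=[CH:4]1`

`CO[C:2]1=[CH:9][CH:5]=[CH:1][C@@H:4]1[SiH3:7]>>CO[C:2]1([SiH3:7])[CH:9]=[CH:5][CH:1]=[CH:4]1`

The pair shown is made of two reactions of a single class: from left to right as drawn, a [1,5]-sigmatropic shift of a silyl group around a cyclopentadiene ring each time.

The single change between the two structures is the group on C2: a tert-butyl group in the tert-butyl member, and in the methoxy member a methoxy group, bonded to C2 through its oxygen atom. On the left-hand side of each reaction stands a five-membered carbon ring, closed by C2, C9, C5, C1 and C4, in which C4 carries one hydrogen atom and the silyl group, attached through Si7. On the right-hand side stands a five-membered ring in which C2 carries Si7 as well as the changed group, and C4 carries its hydrogen atom alone. The right-hand side has the Si7-C2 bond, which the left-hand side lacks, and the Si7-C4 bond is lost. C4-C1 rises to a double bond, and C9-C5 rises to a double bond. C2-C9 drops to a single bond, and C5-C1 drops to a single bond. On each side, the changed group sits directly on C2, an atom whose bonds change: on the left-hand side C2 is the ring neighbour of the silyl-bearing C4, and on the right-hand side C2 is itself the silyl-bearing atom.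

The four numbers rest on the structures optimised in the gas phase; for both members the reaction energy is taken between the reactant and the product, each at its lowest located minimum, right-hand side less left-hand side; what is compared throughout is the electronic reaction energy at B3LYP-D3(BJ)/def2-SVP; which member has the lower, that is the more negative, reaction energy is said only for differences above 1.0 kcal/mol. In the gas phase the tert-butyl member shows a reaction energy of 3.0 kcal/mol, the methoxy member one of 14.8 kcal/mol: the tert-butyl member is lower in reaction energy by 11.8 kcal/mol. Taken in a conductor-like polarizable continuum model of toluene, the reaction energy is 3.0 kcal/mol in the tert-butyl member's case and 14.8 kcal/mol in the methoxy member's; the tert-butyl member's reaction energy is the lower of the two, by 11.8 kcal/mol. Run the methoxy member's reaction forwards and the tert-butyl member's backwards, on paper: the energy of that exchange is the methoxy member's reaction energy less the tert-butyl member's. From the gas phase to the conductor-like model of toluene, 0.0 kcal/mol is the shift of the tert-butyl member's reaction energy and 0.0 kcal/mol that of the methoxy member's: the difference stays at +11.8 kcal/mol, the same to the tenth. Within the class (127 counted pairs from 106 reactions), by size, reaction energies shift by 0.1 kcal/mol in the median and differences change by 0.2 kcal/mol; eight in ten differences change by no more than 0.3 kcal/mol; a lower member is named in the gas phase in 108 pairs; in the conductor-like model of toluene that member stays lower in 105, gives way in none, and the call is too close in 3; this pair is part of that count. Looking ahead to the next pair of this class, the difference in the conductor-like model of toluene can be put equal to the one in the gas phase, a rule that is off by 0.3 kcal/mol or less eight times out of ten; the lower member stays the lower in 105 of 108 pairs that can be ranked; for a single reaction energy the median shift, 0.1 kcal/mol, is not above the 0.2 kcal/mol by which a difference changes; what is measured is the change of medium, not the error of the continuum model. In this pair the difference is the same to the tenth at both settings, within the rule's 0.3 kcal/mol; the tert-butyl member stays the lower member, in the gas phase and in the conductor-like model of toluene.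

How often such an estimate holds was counted on some computed cases of the class; for further cases it may hold less often.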